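`N#Cc1ccc([SiH2:1][CH2:3][C:2]#[N:7])cc1`

Si1-N7 has to form and Si1-C3 has to break in `N#Cc1ccc([SiH2:1][CH2:3][C:2]#[N:7])cc1>>N#Cc1ccc([SiH2:1][N:7]=[C:2]=[CH2:3])cc1`. As drawn, from left to right, this step is a 1,3 shift of silicon from carbon to nitrogen in alpha-silyl nitriles.

In the reactant, Si1 carries two hydrogens, the aryl ring and the methylene carbon C3. C3 is joined to the cyano carbon C2, which holds N7 by a triple bond. In the product, Si1 carries N7 in place of C3, and the chain N7, C2, C3 is drawn with two adjacent double bonds. C3-C2 rises to a double bond, and C2-N7 goes from a triple bond to a double bond. The second cyano group, on the ring opposite silicon, is drawn alike on both sides. Si1 thus passes from one end of the chain of three atoms to the other.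

The saddle point of this step and the minima on both sides were optimised at B3LYP-D3(BJ)/def2-SVP. Every other level named below is a single point on those geometries. Three questions stand open. How high is the barrier at the geometry's own level? What do the two other levels give for this saddle point and for the reaction energy? How far does each of them lie from the geometry's own number?

Start with the geometry's own level. The level is B3LYP-D3(BJ)/def2-SVP in the gas phase, the energies are given in electronic energy and a barrier is counted from the reactant at its lowest located minimum, unless something else is named. The passage of Si1 from C3 to N7 meets a barrier that comes to 54.6 kcal/mol above the reactant at its lowest located minimum, in electronic energy at B3LYP-D3(BJ)/def2-SVP in the gas phase.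

What do the two other levels give for this saddle point? The first single point brings a barrier that comes to 55.9 kcal/mol above the reactant at its lowest located minimum, in electronic energy at ωB97X-D/6-311+G(d,p)//B3LYP-D3(BJ)/def2-SVP in the gas phase. The second single point brings a barrier that comes to 53.1 kcal/mol above the reactant at its lowest located minimum, in electronic energy at ωB97X-D/def2-TZVP//B3LYP-D3(BJ)/def2-SVP in the gas phase.

Now the reaction energies, which belong to the two structures drawn at the start. The geometry's own level gives an 8.5 kcal/mol reaction energy between the reactant and the product, each at its lowest located minimum, in electronic energy at B3LYP-D3(BJ)/def2-SVP in the gas phase. Next comes a 12.1 kcal/mol reaction energy between the reactant and the product, each at its lowest located minimum, in electronic energy at ωB97X-D/6-311+G(d,p)//B3LYP-D3(BJ)/def2-SVP in the gas phase. The third value in the series is a 9.7 kcal/mol reaction energy between the reactant and the product, each at its lowest located minimum, in electronic energy at ωB97X-D/def2-TZVP//B3LYP-D3(BJ)/def2-SVP in the gas phase.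

That leaves the barrier at each single point against the geometry's own level, taken in the same order. From B3LYP-D3(BJ)/def2-SVP to ωB97X-D/6-311+G(d,p)//B3LYP-D3(BJ)/def2-SVP the barrier, counted from the reactant at its lowest located minimum, rises by 1.3 kcal/mol; both barriers are in electronic energy in the gas phase. Then, from B3LYP-D3(BJ)/def2-SVP to ωB97X-D/def2-TZVP//B3LYP-D3(BJ)/def2-SVP the barrier, counted from the reactant at its lowest located minimum, falls by 1.5 kcal/mol; both barriers are in electronic energy in the gas phase.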